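We start with the groups around the reacting atoms in this drawing: `CC[C@@H]1[C@@H](C(=O)OC)[C@:8]2(C)[N:5]=[CH:1][C@H:9]1[N:7]=[N:3]2>>CC[C@@H]1[C@@H](C(=O)OC)[C:8](C)=[N:5][CH:1]=[CH:9]1.[N:7]#[N:3]`. C8 carries a methyl group and is bonded to the ring carbon that bears the ester group. C9 carries a hydrogen and is bonded to the ring carbon that bears the ethyl group. Three bridges of two atoms each run between C8 and C9: N5 and C1, N3 and N7, and the two substituted carbons.

Two bonds break as drawn, C8-N3 and N7-C9. N3 and N7 leave as `N#N`, and the six-membered ring `CC[C@H]1[CH:9]=[CH:1][N:5]=[C:8](C)[C@@H]1C(=O)OC` stays behind. In that ring, C1-N5 drops to a single bond, while C8-N5 and C9-C1 each rise to a double bond.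

The step drawn here, read from left to right, is a retro-Diels-Alder loss of dinitrogen from the bicyclic adduct of an azine and an alkene.

How high is the saddle point between these two ends? What becomes of that number as each kind of energy comes in? From where do we count it? And what energy separates the two ends of the step?

The level is ωB97M-V/def2-TZVP//B3LYP-D3(BJ)/def2-SVP in the gas phase and the energies are given in electronic energy, unless something else is named; a barrier is counted from the reactant at its lowest located minimum. For the bare electronic energy, the calculation finds a barrier in electronic energy above the reactant at its lowest located minimum at ωB97M-V/def2-TZVP//B3LYP-D3(BJ)/def2-SVP in the gas phase that comes to 10.3 kcal/mol. Bring in the zero-point energy and the step has a barrier in electronic energy with zero-point energy above the reactant at its lowest located minimum at ωB97M-V/def2-TZVP//B3LYP-D3(BJ)/def2-SVP in the gas phase that comes to 8.5 kcal/mol. For the enthalpy we write a barrier in enthalpy above the reactant at its lowest located minimum at ωB97M-V/def2-TZVP//B3LYP-D3(BJ)/def2-SVP in the gas phase that comes to 8.8 kcal/mol. Free energy brings us to a barrier in free energy (harmonic, 1 atm) above the reactant at its lowest located minimum at ωB97M-V/def2-TZVP//B3LYP-D3(BJ)/def2-SVP in the gas phase that comes to 8.4 kcal/mol.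

Now the soft vibrations deserve a second look. The treatment of low modes after Grimme gives each vibration an entropy between that of a harmonic oscillator and that of a free rotor, closer to the rotor the softer the vibration, while zero-point energy and enthalpy stay harmonic. With that treatment the saddle point has a barrier in free energy (low modes after Grimme, 1 atm) above the reactant at its lowest located minimum at ωB97M-V/def2-TZVP//B3LYP-D3(BJ)/def2-SVP in the gas phase that comes to 8.4 kcal/mol.

Next we change the standard state. The harmonic treatment then gives a barrier in free energy (harmonic, 1 M) above the reactant at its lowest located minimum at ωB97M-V/def2-TZVP//B3LYP-D3(BJ)/def2-SVP in the gas phase that comes to 8.4 kcal/mol. The treatment after Grimme gives a barrier in free energy (low modes after Grimme, 1 M) above the reactant at its lowest located minimum at ωB97M-V/def2-TZVP//B3LYP-D3(BJ)/def2-SVP in the gas phase that comes to 8.4 kcal/mol.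

What about the zero of the count? One molecule stands at the reactant end of the path, and the drawing shows two partners only on the product side. Counting from the minimum at that end, the calculation has a barrier in electronic energy above the minimum at the reactant end of the path at ωB97M-V/def2-TZVP//B3LYP-D3(BJ)/def2-SVP in the gas phase that comes to 10.3 kcal/mol.

Where does the step lead? The path ends with a -34.8 kcal/mol reaction energy in electronic energy between the minima at the two ends of the path at B3LYP-D3(BJ)/def2-SVP in the gas phase. We also record a -36.1 kcal/mol reaction energy in electronic energy between the minima at the two ends of the path at ωB97M-V/def2-TZVP//B3LYP-D3(BJ)/def2-SVP in the gas phase.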